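Exam question: follow the step `CN(C)C(=O)[C:5]#[N+:2][S-:7].CC(C)(C)[C:4]#[CH:3]>>CN(C)C(=O)[c:5]1[n:2][s:7][cH:3][c:4]1C(C)(C)C` along its path, and say where its transition state lies and how high its barrier is.

Answer: start with the left-hand side. In `CN(C)C(=O)[C:5]#[N+:2][S-:7]`, C5 carries the dimethylamide group and is triple-bonded to N2. N2 bears the positive formal charge, and S7, bonded to N2, bears the negative one. In `CC(C)(C)[C:4]#[CH:3]`, C4 carries the tert-butyl group and C3 carries the terminal hydrogen.

The step drawn here, read from left to right, is a 1,3-dipolar cycloaddition of a nitrile sulfide to an alkyne.

Two bonds form, C5-C4 and S7-C3. C5-N2 and C4-C3 are triple bonds on the left and ring bonds on the right. N2 stays bonded to C5 and to S7, and C3 keeps its hydrogen. In the ring as drawn, the carbon with the tert-butyl group is therefore a neighbour of the carbon with the dimethylamide group.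

The product is drawn with a five-membered ring that holds one nitrogen, one sulfur and three carbons.

The structures leave three matters open. Where on the path does the transition state lie, how high is the barrier, and how do the new bonds change relative to each other? For the energies that come up, barriers are counted from the complex of the two partners; unless something else is named they are given in electronic energy, in the gas phase, at B3LYP-D3(BJ)/def2-SVP. For the bonds, the bond orders are of Wiberg's kind, in the IAO basis.

Where does the transition state lie? The transition state comes at 25% of the stretch of the path in which the bonds change, and judged by how far the bond changes have come, the transition state is early.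

The atoms to look at are C5 and C4, and S7 and C3. 25% into the stretch of the path in which the bonds change, the electronic energy at B3LYP-D3(BJ)/def2-SVP in the gas phase stands at 16.4 kcal/mol above the complex of the two partners; C5-C4 is 2.39 Å long (bond order 0.23), S7-C3 is 2.66 Å long (0.25).

How high is the barrier? The calculation finds a 16.4 kcal/mol barrier in electronic energy above the complex of the two partners at B3LYP-D3(BJ)/def2-SVP in the gas phase, and beside it stands an 18.2 kcal/mol barrier in electronic energy above the complex of the two partners at ωB97M-V/def2-TZVP//B3LYP-D3(BJ)/def2-SVP in the gas phase.

How many stages does the path have? The path runs in one stage.

Do C5-C4 and S7-C3 change together or one after the other? S7-C3 and C5-C4 are about equally far along at the transition state. C5-C4 reaches half of its change at 48% of the stretch of the path in which the bonds change, and S7-C3 reaches half of its change at 48% of that stretch.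

The atoms to look at once more are C5 and C4, and S7 and C3. 97% into the stretch of the path in which the bonds change, the electronic energy at B3LYP-D3(BJ)/def2-SVP in the gas phase stands at 56.0 kcal/mol below the complex of the two partners; C5-C4 is 1.50 Å long (bond order 1.15), S7-C3 is 1.87 Å long (1.12).

The point at 97% of that stretch is not the path's end: its energy stands 16.4 kcal/mol above the minimum at the product end of the path. For the whole step the calculation gives a reaction energy of -72.4 kcal/mol in electronic energy between the minima at the two ends of the path at B3LYP-D3(BJ)/def2-SVP in the gas phase. With the geometries unchanged, a better level, ωB97M-V/def2-TZVP, gives this step a reaction energy of -81.5 kcal/mol.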